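Which bonds must you make and break? Read them off the drawing: `C[C:7]#[N+:6][CH2-:4].C[C:8](C(F)F)=[O:3]>>C[C:7]1=[N:6][CH2:4][O:3][C@@:8]1(C)C(F)F`. As drawn, from left to right, this step is a 1,3-dipolar cycloaddition of a nitrile ylide to a carbonyl group.

Two bonds form, C7-C8 and C4-O3. Does any pair of atoms lose its bond altogether? No: C8-O3 drops to a single bond, and that oxygen stays on C8.

What do you have on the left? Two molecules. One is the nitrile ylide, a chain running from C7 through N6 to C4. C7 is joined to N6 by a triple bond and carries a methyl group. N6 bears a formal positive charge, and C4, the methylene end, bears a formal negative charge. The other molecule is a ketone, with C8 as its carbonyl carbon and O3 as its oxygen. C8 carries a methyl group and a difluoromethyl group.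

And on the right? One molecule, a five-membered ring made of C7, N6, C4, O3 and C8. Where have the formal charges gone? The product has none on any atom. Between C7 and N6 it has a double bond where the ylide has a triple bond, and that is the one double bond in the ring. C8 is a stereocentre in the product, and you see it drawn with one configuration.

The level is B3LYP-D3(BJ)/def2-SVP in the gas phase, for geometries and harmonic frequencies too; each reaction energy is the difference between the separate, relaxed molecules of the two sides: what the product side has, less what the reactant side has; the class is one in which two molecules become one. This step's reaction energy is -60.3 kcal/mol in electronic energy and -54.5 kcal/mol with zero-point energy: a correction of +5.8 kcal/mol. The correction is a change in zero-point energy, the energy that every vibration keeps even at absolute zero: one molecule made from two has more vibrations than the two had together. Leaving the class aside and counting all 22,029 computed steps in which two molecules become one, none larger than 28 non-hydrogen atoms, the median correction is +4.5 kcal/mol, four in five from +3.4 kcal/mol to +5.6 kcal/mol; so a step of no known class is estimated by its electronic reaction energy plus 4.5 kcal/mol, with 1.1 kcal/mol as the margin. That count is mostly of cycloadditions, though, and a whole class of any kind can lie outside its margin. Within the class, over 51 counted steps, the correction has its median at +6.0 kcal/mol; +5.6 kcal/mol to +6.6 kcal/mol holds four of five; the step told here stands inside that range. With the class known, add 6.0 kcal/mol to a further step's electronic reaction energy to get the one with zero-point energy, with a margin of 0.6 kcal/mol, as far as that range reaches from the median; such a margin covers the correction alone and says nothing of how accurate either reaction energy is. The coarser rule, worked on this step, gives -55.8 kcal/mol where the calculation has -54.5 kcal/mol: 1.3 kcal/mol apart, outside the coarser rule's margin of 1.1 kcal/mol. The class's rule yields -60.3 kcal/mol plus 6.0 kcal/mol, that is -54.3 kcal/mol, and leaves 0.2 kcal/mol to the computed -54.5 kcal/mol: inside the class's margin of 0.6 kcal/mol; here the class's rule comes nearer.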